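`[CH:6]#[N+:2][CH2-:8].FC(F)(F)[C:7]#[N:1]`

Student: What does swapping the hydrogen on C6 for a 4-fluorophenyl group do to this ring closure?

Tutor: One group changes and nothing else. On C6 the hydrogen member carries a hydrogen atom, and the 4-fluorophenyl member carries a 4-fluorophenyl ring. Here is the step for the hydrogen member: `[CH:6]#[N+:2][CH2-:8].FC(F)(F)[C:7]#[N:1]>>FC(F)(F)[C:7]1=[N:1][CH2:8][N:2]=[CH:6]1`. The reactant with the new group is `[CH2-][N+]#Cc1ccc(F)cc1`, and it meets the same partner, `N#CC(F)(F)F`.

Read the drawing atom by atom. C6 is the carbon at the triple-bonded end of its molecule and is joined to N2, and N2 is joined to the methylene carbon C8. In the partner, C7 carries the trifluoromethyl group and is triple-bonded to N1. Two bonds form: C6-C7 and C8-N1. The drawn product is `FC(F)(F)[C:7]1=[N:1][CH2:8][N:2]=[CH:6]1`, a ring of five atoms. In that product C7-N1 is drawn as a double bond, and so is C6-N2. The group therefore sits on an atom that gains a bond, with N2 between that atom and C8.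

What does the change do to the barrier, and what do the two new bonds look like at each transition state? For the energies, energies are given in electronic energy at ωB97M-V/def2-TZVP//B3LYP-D3(BJ)/def2-SVP in the gas phase, unless something else is named, and a barrier is counted from the separated molecules. In the calculation, from the hydrogen member to the 4-fluorophenyl member the barrier in electronic energy above the separated molecules at ωB97M-V/def2-TZVP//B3LYP-D3(BJ)/def2-SVP in the gas phase goes down by 1.1 kcal/mol, from -0.7 kcal/mol to -1.8 kcal/mol.

Now the transition states. Bond orders come up below, and the bond orders are of Wiberg's kind, in the IAO basis, at B3LYP-D3(BJ)/def2-SVP. The transition state is early in both members.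

Begin at the atom that carries the group: how long is C6-C7 at each saddle point? In the optimised structures, C6-C7 at the transition state of the 4-fluorophenyl member, 2.27 Å, is longer than that bond at the transition state of the hydrogen member, 2.19 Å. Then comes the other new bond, at the methylene end, between C8 and N1. What is its length? C8-N1 at the transition state of the hydrogen member, 2.62 Å, is longer than that bond at the transition state of the 4-fluorophenyl member, 2.52 Å.

How far have the two forming bonds come, and how evenly? The two members are about the same in the mean share of their change in bond order that the two forming bonds have made and the synchronicity, all at the transition state.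

Where does each step end? As computed, the reaction energy in electronic energy between the separate, relaxed molecules of the two sides at ωB97M-V/def2-TZVP//B3LYP-D3(BJ)/def2-SVP in the gas phase for the hydrogen member, -73.7 kcal/mol, and that for the 4-fluorophenyl member, -73.1 kcal/mol, are about the same.

The geometries came from a second method, and that method has energies of its own. In those energies, the barrier in electronic energy above the separated molecules at B3LYP-D3(BJ)/def2-SVP in the gas phase for the hydrogen member, -3.3 kcal/mol, is higher than that for the 4-fluorophenyl member, -5.5 kcal/mol.

Does the C8-N1 distance at the transition state go along with the barrier in this pair?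

In this pair the lower barrier in electronic energy above the separated molecules at ωB97M-V/def2-TZVP//B3LYP-D3(BJ)/def2-SVP in the gas phase goes with the shorter C8-N1 distance at the transition state.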